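Bonds to track in `c1cc(C2CCC2)c[c:5]([N+:6]#[C-:9])c1>>c1cc(C2CCC2)c[c:5]([C:9]#[N:6])c1`: C5-C9 forms and C5-N6 breaks. C5 is a carbon of the benzene ring. On the left it carries N6, which has the positive formal charge, and C9 is the terminal atom with the negative one. On the right C9 sits on C5, N6 is the terminal atom, and neither has a formal charge. N6 and C9 stay joined to each other on both sides, so the pair swaps ends on the ring. The four-membered ring elsewhere on the benzene ring carries no label and is drawn unchanged.

As drawn, from left to right, this step is a rearrangement of an isocyanide to a nitrile.

Things to keep apart in these notes: how high is the saddle point above the reactant, where does that count start, and how far does the number move when the energy comes from another level on the same geometries?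

Conventions for these notes: unless something else is named, an energy here is an electronic energy at ωB97M-V/def2-TZVP on geometries from B3LYP-D3(BJ)/def2-SVP in the gas phase, and a barrier is counted from the reactant at its lowest located minimum. With that settled, the climb from `[C-]#[N+]c1cccc(C2CCC2)c1` to the saddle point comes out as a barrier of 37.1 kcal/mol in electronic energy above the reactant at its lowest located minimum at ωB97M-V/def2-TZVP//B3LYP-D3(BJ)/def2-SVP in the gas phase.

Now the starting point. One molecule stands on the left, so there are no partners to separate and no complex to reckon with. A second starting point is the place where the path itself ends on the isocyanide side. For that count, the calculation has a barrier of 37.1 kcal/mol in electronic energy above the minimum at the reactant end of the path at ωB97M-V/def2-TZVP//B3LYP-D3(BJ)/def2-SVP in the gas phase.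

Now the level, with the geometries held fixed. On the geometries optimised at B3LYP-D3(BJ)/def2-SVP, the saddle point's and those of the minima on both sides, the barrier in electronic energy above the reactant at its lowest located minimum in the gas phase comes to 42.1 kcal/mol at B3LYP-D3(BJ)/def2-SVP, 37.4 kcal/mol at M06-2X/6-311+G(d,p), 41.2 kcal/mol at PBE0-D3(BJ)/def2-SVP, 38.3 kcal/mol at ωB97X-D/6-311+G(d,p) and 37.1 kcal/mol at ωB97M-V/def2-TZVP.

Each shift against the level of the geometries gets its own line here, for later reference. In the first comparison, going from B3LYP-D3(BJ)/def2-SVP to M06-2X/6-311+G(d,p)//B3LYP-D3(BJ)/def2-SVP, in electronic energy in the gas phase, lowers the barrier, counted from the reactant at its lowest located minimum, by 4.8 kcal/mol. In the next, going from B3LYP-D3(BJ)/def2-SVP to PBE0-D3(BJ)/def2-SVP//B3LYP-D3(BJ)/def2-SVP, in electronic energy in the gas phase, moves the barrier, counted from the reactant at its lowest located minimum, by 0.9 kcal/mol, which counts as about the same. And for the third, going from B3LYP-D3(BJ)/def2-SVP to ωB97X-D/6-311+G(d,p)//B3LYP-D3(BJ)/def2-SVP, in electronic energy in the gas phase, lowers the barrier, counted from the reactant at its lowest located minimum, by 3.8 kcal/mol.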